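In `c1ccc([C:5]#[N+:4][N-:7][C:8](C2OCCO2)=[CH2:3])cc1>>c1ccc([C:5]2=[N:4][N:7]=[C:8](C3OCCO3)[CH2:3]2)cc1`, the groups at the reacting atoms can be read straight from the drawing. C5 carries an unsubstituted phenyl group and no hydrogen. N4 bears the formal positive charge and N7 the formal negative charge, and neither nitrogen carries a substituent outside the chain. C8 carries a dioxolane ring through that ring's acetal carbon, which holds two oxygens and one hydrogen, and C8 itself has no hydrogen. C3 is a terminal methylene group with two hydrogens and no other substituent. The step drawn here, read from left to right, is a 1,5-electrocyclisation of an N-vinyl nitrile imine.

Read along its chain, the reactant `[CH2:3]=[C:8]([N-:7][N+:4]#[C:5]c1ccccc1)C1OCCO1` has C5 triply bonded to N4, the two nitrogens joined by a single bond, N7 singly bonded to C8, and C8 doubly bonded to C3. The two ends of this chain of five atoms, C5 and C3, share no bond in the reactant. In the product `c1ccc([C:5]2=[N:4][N:7]=[C:8](C3OCCO3)[CH2:3]2)cc1` they do: C5-C3 forms, and it is the one new bond of the step. No bond breaks outright as drawn. Three bonds change their order instead. N7-C8 rises to a double bond, C8-C3 drops to a single bond, and C5-N4 goes from a triple to a double bond. The two nitrogens stay joined to each other throughout.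

The product carries no formal charges. Its ring is five-membered, built from C5, N4, N7, C8 and C3, and holds the two nitrogens adjacent to each other. C3 ends as a ring methylene group between C5 and C8, still with its two hydrogens. The phenyl group stays on C5 and the dioxolane ring stays on C8. Reactant and product contain the same atoms, so the step is a reorganisation within one molecule. The drawings give the two ends of these changes and nothing of what lies between them; the question left for the path is how far the forming bond C5-C3 has come at the saddle point.

Counted from the minimum at the reactant end of the path, the energies are electronic, at B3LYP-D3(BJ)/def2-SVP in the gas phase; how far a bond has come is measured by the share made of its change in Wiberg bond order from end to end of the path. 17.6 kcal/mol is the barrier, -38.4 kcal/mol the reaction energy. The saddle point has C5-C3 at 2.39 Å (bond order 0.33). At the saddle point the forming bond has come 28% of its way; its class, 104 steps computed alike, has a median of 26%, with eight of ten from 25% to 28%: this step lies at the upper edge of that span, within a point of its end. Halved at the median of their reaction energies, -39.9 kcal/mol, these steps show a median of 26% at the saddle points of the more downhill half and of 27% in the other half: within a point of each other: in this class the two halves do not part; this step is of the less downhill half. Three classes computed alike, in the order of their median reaction energies, each with that median and with the median of how far the bonds have come at its saddle points: this step's class, 104 steps: -39.9 kcal/mol, 26%; an uncatalysed four-centre hydrosilylation of carbon dioxide, 39 steps: -12.1 kcal/mol, 49%; a loss of dihydrogen from a five-membered ring (a 1,4-elimination across the ring), 160 steps: +9.0 kcal/mol, 46%. Within 2 points of the median of this step's class: there lie eight of ten or more of its steps, and so much a next step of the class has to allow for. This step's reaction energy is better taken from ωB97M-V/def2-TZVP, which on the same geometries gives -49.7 kcal/mol. At ωB97M-V/def2-TZVP the median reaction energy for this step's class would be about -51 kcal/mol in place of -39.9 kcal/mol.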